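Which groups sit on or next to the reacting atoms of `COC(=O)C[C:3]#[N+:2][S-:6].COC(=O)[CH:7]=[CH2:1]>>COC(=O)C[C:3]1=[N:2][S:6][CH2:1][C@H:7]1C(=O)OC`?

The step drawn here, read from left to right, is a 1,3-dipolar cycloaddition of a nitrile sulfide to an alkene.

In the nitrile sulfide `COC(=O)C[C:3]#[N+:2][S-:6]`, the reacting chain runs C3, N2, S6, with C3 triply bonded to N2 and N2 singly bonded to S6. As drawn, N2 bears the positive formal charge and S6 the negative one. S6 carries no substituent and ends the chain. C3 bears a methylene group, and that methylene carries a methyl ester, with one carbon between the ester carbonyl and C3.

And the alkene `COC(=O)[CH:7]=[CH2:1]`? Its double bond joins C7 and C1. C7 bears one hydrogen and a methyl ester group directly attached. C1 is a methylene end, with two hydrogens and no other group.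

Which atoms become bonded? Two bonds form in this step. C3-C7 links the nitrile sulfide's carbon to the ester-bearing carbon of the alkene, and S6-C1 links the sulfur to the methylene end. The step breaks no bond outright. C3-N2 drops to a double bond, and C7-C1 drops to a single bond.

What is new in the product `COC(=O)C[C:3]1=[N:2][S:6][CH2:1][C@H:7]1C(=O)OC`? It holds a five-membered ring of C3, N2, S6, C1 and C7, and the formal charges are gone. The two ester-bearing substituents now stand on neighbouring ring carbons, C3 and C7. C7 is now a stereocentre, drawn as one configuration.

Electronic energies in the gas phase, barriers from the complex of the two partners; both levels on geometries from B3LYP-D3(BJ)/def2-SVP. Counted from the separated molecules this step's barrier at M06-2X/def2-TZVP is 1.6 kcal/mol: the two first bind to a complex 9.3 kcal/mol below them, and it is from that complex that the climb to the saddle point starts; so the barriers here count from it.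

The barrier of this step: 10.9 kcal/mol at M06-2X/def2-TZVP; 9.9 kcal/mol at ωB97M-V/def2-TZVP; the move, -1.0 kcal/mol. Over 667 steps of the class, computed alike, that change has a median of -0.9 kcal/mol; its middle eight tenths run from -1.5 kcal/mol to -0.3 kcal/mol: this step lies inside that span. Add the class's median to a barrier at M06-2X/def2-TZVP: in eight of ten or more of these steps the sum lay within 0.6 kcal/mol of the barrier at ωB97M-V/def2-TZVP; on a next step of the class allow for as much. For this step too the sum came within the allowance: 10.0 kcal/mol, 0.1 kcal/mol from its barrier at ωB97M-V/def2-TZVP; without the median added the miss is 1.0 kcal/mol; this step is one of the 667 steps counted.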